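`C1CC([CH2:6]/[CH:9]=[CH:8]\[CH:4]=[CH:1]/[CH:5]=[CH2:2])C1>>C1CC(/[CH:6]=[CH:9]/[CH:8]=[CH:4]\[CH:1]=[CH:5]/[CH3:2])C1`

`c1ccc(C[CH2:6]/[CH:9]=[CH:8]\[CH:4]=[CH:1]/[CH:5]=[CH2:2])cc1>>c1ccc(C/[CH:6]=[CH:9]/[CH:8]=[CH:4]\[CH:1]=[CH:5]/[CH3:2])cc1`

As drawn, from left to right, either reaction is a [1,7]-sigmatropic hydrogen shift.

The single change between the two structures is the group on C6: the cyclobutyl member carries a cyclobutyl group there, the benzyl member a benzyl group. In the cyclobutyl member a ring carbon is bonded directly to C6; in the benzyl member a methylene carbon is bonded to C6 and carries the phenyl ring. The rest of each reactant is the same open chain of seven carbons, running C6, C9, C8, C4, C1, C5, C2. Its double bonds C9-C8, C4-C1 and C5-C2 make up a conjugated triene that ends in the methylene carbon C2, while the saturated chain end C6 bears H6. In both reactions H6 passes from one end of the chain to the other: the H6-C6 bond breaks and the H6-C2 bond forms. C6-C9, C8-C4 and C1-C5 each rise to a double bond; C9-C8, C4-C1 and C5-C2 each drop to a single bond. The varied group thus sits on an atom that loses a bond. Each product is again a conjugated triene, with C2 as a methyl carbon at one end of the chain and the cyclobutyl or benzyl group on C6 at the other.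

The zero of both barriers is the reactant at its lowest located minimum; gaps of 1.0 kcal/mol or less are left uncalled; the energies at both levels rest on the geometries optimised at B3LYP-D3(BJ)/def2-SVP; electronic energy and the gas phase apply to every barrier here. The cyclobutyl member's barrier stands at 20.7 kcal/mol and the benzyl member's at 22.3 kcal/mol at B3LYP-D3(BJ)/def2-SVP; between the two lies a gap of 1.6 kcal/mol, the cyclobutyl member being the lower. At ωB97M-V/def2-TZVP, the cyclobutyl member has a barrier of 26.9 kcal/mol and the benzyl member one of 28.4 kcal/mol; between the two lies a gap of 1.5 kcal/mol, the cyclobutyl member being the lower. The cyclobutyl member's barrier moves by +6.2 kcal/mol from B3LYP-D3(BJ)/def2-SVP to ωB97M-V/def2-TZVP, the benzyl member's by +6.1 kcal/mol; taken as the benzyl member's barrier less the cyclobutyl member's, the gap is +1.6 kcal/mol at B3LYP-D3(BJ)/def2-SVP and +1.5 kcal/mol at ωB97M-V/def2-TZVP, a move of 0.1 kcal/mol. Across 164 counted pairs of 66 reactions in this class, a gap moves by 0.5 kcal/mol in the median where a barrier moves by 6.2 kcal/mol (sizes alone), and by 0.8 kcal/mol or less in eight pairs of ten; where the gap is called at B3LYP-D3(BJ)/def2-SVP, in 102 pairs, the order holds at ωB97M-V/def2-TZVP in 79, turns in none and is too close to call in 23; this pair is among those counted. As for a further pair of this class, carry the gap over from B3LYP-D3(BJ)/def2-SVP to ωB97M-V/def2-TZVP unchanged and allow 0.8 kcal/mol, which covers eight cases of ten; against a gap's 0.5 kcal/mol, a barrier's own median move is 6.2 kcal/mol: twice as much or more; what is counted is what the change of level does to a pair's gap, not the error of either level. This pair's gap moves by 0.1 kcal/mol, within the allowance of 0.8 kcal/mol; the cyclobutyl member has the lower barrier at B3LYP-D3(BJ)/def2-SVP and at ωB97M-V/def2-TZVP alike: the order holds.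

How often such an estimate holds was counted on some computed cases of the class; for further cases it may hold less often.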